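Which bonds have to be made and broken in `C=C(OC)/[CH:8]=[CH:5]\[CH:1]=[CH:9]/[CH2:2]CC>>C=C(OC)[CH2:8]/[CH:5]=[CH:1]\[CH:9]=[CH:2]\CC`? H2-C2 breaks and H2-C8 forms, so H2 leaves C2, which carries an ethyl group, and arrives on C8, at the other end of the unsaturated chain.

What happens to the carbon atoms between those two ends? C2-C9 rises to a double bond and C1-C5 rises to a double bond, while C9-C1 drops to a single bond and C5-C8 drops to a single bond. Each of the two double bonds of the reactant thus moves one position along the chain toward C2. The methoxy group and its alkene stand as drawn on both sides.

The step drawn here, read from left to right, is a [1,5]-sigmatropic hydrogen shift.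

How high is the barrier of this step, and what does one figure for it count? Which kind of energy stands behind it, and from which zero? For all that comes now, energies are given in electronic energy at ωB97M-V/def2-TZVP//B3LYP-D3(BJ)/def2-SVP in the gas phase, unless something else is named, and a barrier is counted from the reactant at its lowest located minimum. In the calculation, the step faces a 38.3 kcal/mol barrier in electronic energy above the reactant at its lowest located minimum at ωB97M-V/def2-TZVP//B3LYP-D3(BJ)/def2-SVP in the gas phase.

Does that figure stay put when the bare electronic energy gives way to other kinds of energy? Zero-point energy is the vibrational energy that a molecule keeps even in its lowest quantum state. The first correction gives the step a 34.6 kcal/mol barrier in electronic energy with zero-point energy above the reactant at its lowest located minimum at ωB97M-V/def2-TZVP//B3LYP-D3(BJ)/def2-SVP in the gas phase. Enthalpy comes next, with a 34.1 kcal/mol barrier in enthalpy above the reactant at its lowest located minimum at ωB97M-V/def2-TZVP//B3LYP-D3(BJ)/def2-SVP in the gas phase. Moving on to free energy, the step has a 35.9 kcal/mol barrier in free energy (harmonic, 1 atm) above the reactant at its lowest located minimum at ωB97M-V/def2-TZVP//B3LYP-D3(BJ)/def2-SVP in the gas phase. A different treatment of the low modes gives a 35.4 kcal/mol barrier in free energy (low modes after Grimme, 1 atm) above the reactant at its lowest located minimum at ωB97M-V/def2-TZVP//B3LYP-D3(BJ)/def2-SVP in the gas phase. The standard state is the last choice on this road, with a 35.9 kcal/mol barrier in free energy (harmonic, 1 M) above the reactant at its lowest located minimum at ωB97M-V/def2-TZVP//B3LYP-D3(BJ)/def2-SVP in the gas phase beside a 35.4 kcal/mol barrier in free energy (low modes after Grimme, 1 M) above the reactant at its lowest located minimum at ωB97M-V/def2-TZVP//B3LYP-D3(BJ)/def2-SVP in the gas phase.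

How does the same road look for the level that produced the geometries? Going from electronic energy to electronic energy with zero-point energy at B3LYP-D3(BJ)/def2-SVP in the gas phase lowers the barrier, counted from the reactant at its lowest located minimum, by 3.7 kcal/mol, and going from electronic energy to enthalpy at B3LYP-D3(BJ)/def2-SVP in the gas phase lowers the barrier, counted from the reactant at its lowest located minimum, by 4.2 kcal/mol. Then going from electronic energy to free energy (harmonic, 1 atm) at B3LYP-D3(BJ)/def2-SVP in the gas phase lowers the barrier, counted from the reactant at its lowest located minimum, by 2.4 kcal/mol, and going from electronic energy to free energy (low modes after Grimme, 1 atm) at B3LYP-D3(BJ)/def2-SVP in the gas phase lowers the barrier, counted from the reactant at its lowest located minimum, by 2.9 kcal/mol.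

What becomes of the barrier when the electronic method changes and the geometries stay where they are? Keeping the structures of the saddle point and of the minima on both sides as B3LYP-D3(BJ)/def2-SVP gave them, the barrier in electronic energy above the reactant at its lowest located minimum in the gas phase is 37.2 kcal/mol at B3LYP-D3(BJ)/def2-SVP, 38.6 kcal/mol at M06-2X/6-311+G(d,p), 35.4 kcal/mol at PBE0-D3(BJ)/def2-TZVP, 37.6 kcal/mol at ωB97X-D/def2-SVP and 38.3 kcal/mol at ωB97M-V/def2-TZVP.

How does each of these stand against the level of the geometries, taken one at a time? To begin with, in electronic energy in the gas phase, the change from B3LYP-D3(BJ)/def2-SVP to M06-2X/6-311+G(d,p)//B3LYP-D3(BJ)/def2-SVP raises the barrier, counted from the reactant at its lowest located minimum, by 1.4 kcal/mol. Next, in electronic energy in the gas phase, the change from B3LYP-D3(BJ)/def2-SVP to PBE0-D3(BJ)/def2-TZVP//B3LYP-D3(BJ)/def2-SVP lowers the barrier, counted from the reactant at its lowest located minimum, by 1.8 kcal/mol. Finally, in electronic energy in the gas phase, the change from B3LYP-D3(BJ)/def2-SVP to ωB97X-D/def2-SVP//B3LYP-D3(BJ)/def2-SVP moves the barrier, counted from the reactant at its lowest located minimum, by 0.4 kcal/mol, which counts as about the same.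

Where does the step lead, once the former H2 sits on C8?

The step has a reaction energy of -2.4 kcal/mol in electronic energy between the minima at the two ends of the path at ωB97M-V/def2-TZVP//B3LYP-D3(BJ)/def2-SVP in the gas phase.

The path shows a reaction energy of -1.2 kcal/mol in electronic energy between the minima at the two ends of the path at B3LYP-D3(BJ)/def2-SVP in the gas phase.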